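Start with the groups around the reacting atoms in `Oc1[c:7]c(c(cc1C(=O)N1Cc2ccccc2C1)Nc1c(cc(Cl)cc1)Cl)OC[CH:3]=[CH2:6]>>c1cccc2c1CN(C(=O)c1cc(Nc3c(Cl)cc(cc3)Cl)c3[c:7]([CH2:6][CH:3]CO3)c1O)C2`. You see that C7 is the ring carbon with the unpaired electron. One of its ring neighbours bears the hydroxyl group, and the other bears the ether oxygen of the allyl group. That oxygen is joined to a methylene group, the methylene group is joined to C3, and C3 is double-bonded to the terminal carbon C6. Further round the ring, the amide carbonyl stands beside the hydroxyl-bearing carbon and the aryl amino group stands beside the ether-bearing carbon.

So what has to change? What happens here is an attack of an aryl radical on an allyl group that makes a six-membered ring. C6-C7 forms and C6-C3 drops to a single bond. C6 stays bonded to C3, and in the product C3 carries the radical.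

How close must C6 come to C7 in the transition state, and how much has C6-C3 stretched there? The computed structure has C6-C7 at 2.32 Å in the transition state, beside C6-C3 at 1.34 Å at the saddle point. Now put the neighbouring structures next to it. Against those lengths stands C6-C3 at 1.32 Å at the path's reactant end. The new bond appears as C6-C7 at 1.51 Å at the path's product end, beside C6-C3 measuring 1.48 Å at the end of the path.

How high is the climb? Both energies and geometries were computed with OrbMol v2, a neural network potential. Note that barriers count from the minimum on the reactant side, as gas-phase electronic energy. The computation shows a barrier of 7.9 kcal/mol. And where does the step finish? For the ring closure you get a -41.3 kcal/mol reaction energy between the two end minima. The path started from one initial conformer. The potential approximates ωB97M-V with def2-TZVPD.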